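On seeing the structures, the forecaster thought of a dipole adding across a triple bond. The drawn reaction is `Clc1ccc([CH:2]=[N+:6]=[N-:5])cc1.FC(F)(F)[C:1]#[CH:4]>>FC(F)(F)[C:1]1=[CH:4][C@H:2](c2ccc(Cl)cc2)[N:6]=[N:5]1`, and partner A is `[N-:5]=[N+:6]=[CH:2]c1ccc(Cl)cc1`, which bears C2, N5 and N6, and partner B is `[CH:4]#[C:1]C(F)(F)F`, which bears C1 and C4. As drawn, C2-C4 forms and N5-C1 forms, so a five-membered ring with two nitrogen atoms closes, and C2 ends up tetrahedral with the chlorophenyl group still attached. The trifluoromethyl group stands on C1, while C4 carries a hydrogen.

The forecaster reasoned that C2 should be the nucleophilic end of the diazo unit. It reasoned that the trifluoromethyl group should pull electron density out of the alkyne, so that C4 would be the electrophilic site. The leading interaction was expected to be donation from a filled orbital of the diazo compound into an empty orbital of the alkyne. The forecaster concluded that the carbon-carbon contact would be the shorter of the two at the saddle point, and that the nitrogen-carbon contact would be clearly the longer one. Both contacts were expected to stay beyond bonding distance. The forecaster argued that a reactive dipole and an activated alkyne should give an easy climb. It reasoned that a strong release of energy should place the transition state close to the reactants. The forecaster thought that conjugation of the diazo group with the aryl ring would cost something, and that a range-separated functional would add something to the barrier.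

The optimised saddle point, in which the reacting atoms form a ring of five, has a single imaginary frequency of 422i cm-1. In this structure the carbon-carbon contact appears as C2-C4 at 2.24 Å at the transition state. The forecast of 2.25 Å for C2-C4 came out 0.01 Å too long, which counts as a hit. The other contact of the ring is N5-C1 at 2.32 Å. For this distance, the forecast of 2.60 Å for N5-C1 came out 0.28 Å too long.

How far have the bonds come at this point? A convention is needed: by bond order is meant the Wiberg bond order in the IAO basis, by charge the IAO charge, at B3LYP-D3(BJ)/def2-SVP. The analysis yields a C2-C4 bond order of 0.30 at the transition state and an N5-C1 bond order of 0.23. In terms of progress, on average the two forming bonds stand at 25% of their change in bond order. On the position of the saddle point along the path, the blind forecast that the transition state would be early holds: this is an early transition state.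

The frontier orbitals come next: the gap from the HOMO of partner B to the LUMO of partner A at B3LYP-D3(BJ)/def2-SVP, 7.0 eV, is larger than the gap from the HOMO of partner A to the LUMO of partner B at B3LYP-D3(BJ)/def2-SVP, 5.4 eV. The flow of charge is stated by one number: partner A has given up 0.15 e of charge at the transition state.

The energies remain, and their convention is this: what follows is electronic energy at ωB97M-V/def2-TZVP on geometries from B3LYP-D3(BJ)/def2-SVP in the gas phase wherever nothing else is named, with each barrier counted from the complex of the two partners. Between the ends of the path the calculation gives a -53.2 kcal/mol reaction energy in electronic energy between the minima at the two ends of the path at ωB97M-V/def2-TZVP//B3LYP-D3(BJ)/def2-SVP in the gas phase. The climb to the saddle point comes out as a 15.2 kcal/mol barrier in electronic energy above the complex of the two partners at ωB97M-V/def2-TZVP//B3LYP-D3(BJ)/def2-SVP in the gas phase. The blind forecast of 11.0 kcal/mol for the barrier in electronic energy above the complex of the two partners at ωB97M-V/def2-TZVP//B3LYP-D3(BJ)/def2-SVP in the gas phase came out 4.2 kcal/mol too low.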